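As drawn, the alkene `C=[CH:9]C` carries on C9 a methyl group, the terminal methylene carbon through the double bond, and the hydrogen H9. Its partner `O=[CH:8][NH:2]O` has the formyl carbon C8, doubly bonded to oxygen and bearing one hydrogen, joined to N2. N2 in turn holds a hydroxyl group and a hydrogen of its own.

What has to happen to reach `C=C(C)C=O` and `NO`? The whole exchange is `C=[CH:9]C.O=[CH:8][NH:2]O>>C=[C:9](C)[CH:8]=O.O[NH2:2]`. C9-C8 forms and H9-N2 forms. C9-H9 breaks and N2-C8 breaks. The reacting atoms C9, H9, N2 and C8 make up a ring of four atoms at the transition state.

What would one expect from the structures alone? The forecaster reasoned that nothing in the two partners offers a polar, charge-driven route. It thought the vinylic bond to hydrogen strong and not acidic, and it thought the bond between nitrogen and the formyl carbon strengthened by the nitrogen lone pair. The forecaster argued that orbitals overlap poorly in a cyclic exchange of four centres, so it expected a costly climb. On the sequence, the forecaster pictured the heavy atoms moving at the start. It reasoned that the carbonyl group could absorb the disturbance, so that N2-C8 would change before C9-H9. The hydrogen was expected to migrate only once the nitrogen could accept it. The forecaster concluded that the transition state would be late, and that the path would run in two stages through one saddle point.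

Some conventions are needed for following the path. Throughout, energies are given in electronic energy at B3LYP-D3(BJ)/def2-SVP in the gas phase, unless something else is named, and a barrier is counted from the complex of the two partners. Likewise, charges are IAO charges and bond orders are Wiberg bond orders in the IAO basis.

Where do the four atoms stand near the reactant end of the path? The thing to look at is the distance of H9 from N2 and of C9 from C8, set beside the two bonds that are still drawn as in the partners. In the calculation, at 3% of the stretch of the path in which the bonds change the electronic energy at B3LYP-D3(BJ)/def2-SVP in the gas phase is 21.5 kcal/mol above the complex of the two partners, with C9-C8 at 2.48 Å (bond order 0.04), H9-N2 at 1.91 Å (0.02), C9-H9 at 1.08 Å (0.89), N2-C8 at 1.41 Å (1.11).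

The next place to look is the top of the profile, with the same four contacts in view and H9 between its two neighbours. There, at 42% of that stretch the energy is 69.5 kcal/mol, with C9-C8 at 1.92 Å (bond order 0.49), H9-N2 at 1.32 Å (0.41), C9-H9 at 1.38 Å (0.37), N2-C8 at 1.57 Å (0.79).

How high is that top? The path's own summit amounts to a 69.5 kcal/mol barrier in electronic energy above the complex of the two partners at B3LYP-D3(BJ)/def2-SVP in the gas phase. A second treatment on the same geometries yields a 72.7 kcal/mol barrier in electronic energy above the complex of the two partners at ωB97M-V/def2-TZVP//B3LYP-D3(BJ)/def2-SVP in the gas phase. On the height of the climb: the blind forecast of 68.0 kcal/mol for the barrier in electronic energy above the complex of the two partners at B3LYP-D3(BJ)/def2-SVP in the gas phase lies 1.5 kcal/mol under the calculated value and counts as a hit.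

Where on the path does this summit lie? The transition state comes at 42% of the stretch of the path in which the bonds change. As for its character, the blind forecast that the transition state would be late does not hold: judged by how far the bond changes have come, the transition state is central.

Do the bonds at C9 go one by one? The computed bond orders say that along the path C9-H9 and C9-C8 change together. Regarding the pair that involves the formyl carbon's old partner, the blind forecast that N2-C8 would change before C9-H9 along the path has the numbers leaning against it: they put C9-H9 ahead, though not by enough on every measure for a firm call.

What remains is the outline of the whole path. The forecast that the path would run in two stages does not hold: along the path the bonds change in one stage.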